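Let us start with what the drawing tells us. On one side we have `CC[C:5](C)=[N+:7]=[N-:1]`: C5 carries an ethyl group and a methyl group and is joined to N7, which bears the formal positive charge, and N7 is joined to the terminal N1, which bears the formal negative charge. On the other side we have `CC(=O)O[CH:4]=[CH2:6]`: C4 carries the oxygen of the acetate group and one hydrogen, and C6 is a plain methylene end. The product is `CC[C@@:5]1(C)[N:7]=[N:1][CH2:6][C@H:4]1OC(C)=O`.

Now we read the bonds. C5-C4 forms and N1-C6 forms, so a ring closes in the product. C4-C6 drops to a single bond, and C5-N7 drops to a single bond as well. Both C5 and C4 become stereocentres, C5 with its ethyl and methyl groups, C4 with its acetate oxygen. At the saddle point the reacting atoms C5, N7, N1, C6 and C4 form a ring of five atoms.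

What do we want to know? How high is the saddle point above the two separated molecules? And what does that number become when we keep the optimised structures and only change the level at which the energy is evaluated? We write the convention on the board once: the level is B3LYP-D3(BJ)/def2-SVP in the gas phase and the energies are given in electronic energy, unless something else is named; a barrier is counted from the separated molecules.

For the level of the geometries themselves, we find a barrier in electronic energy above the separated molecules at B3LYP-D3(BJ)/def2-SVP in the gas phase that comes to 7.6 kcal/mol. Next we keep the name of the functional and exchange the basis set, and we get a barrier in electronic energy above the separated molecules at B3LYP-D3(BJ)/6-31G(d)//B3LYP-D3(BJ)/def2-SVP in the gas phase that comes to 6.3 kcal/mol. The next name on our board brings a barrier in electronic energy above the separated molecules at PBE0-D3(BJ)/def2-TZVP//B3LYP-D3(BJ)/def2-SVP in the gas phase that comes to 9.7 kcal/mol. Then come the two range-separated names. One of them yields a barrier in electronic energy above the separated molecules at ωB97X-D/def2-SVP//B3LYP-D3(BJ)/def2-SVP in the gas phase that comes to 10.6 kcal/mol. The other yields a barrier in electronic energy above the separated molecules at ωB97M-V/def2-TZVP//B3LYP-D3(BJ)/def2-SVP in the gas phase that comes to 11.3 kcal/mol.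

The reaction energies get a corner of the board to themselves. With the geometries' own level the ring closure comes with a -36.3 kcal/mol reaction energy in electronic energy between the separate, relaxed molecules of the two sides at B3LYP-D3(BJ)/def2-SVP in the gas phase. In the same order as above, we then write a -39.8 kcal/mol reaction energy in electronic energy between the separate, relaxed molecules of the two sides at B3LYP-D3(BJ)/6-31G(d)//B3LYP-D3(BJ)/def2-SVP in the gas phase. After it stands a -41.3 kcal/mol reaction energy in electronic energy between the separate, relaxed molecules of the two sides at PBE0-D3(BJ)/def2-TZVP//B3LYP-D3(BJ)/def2-SVP in the gas phase. Below that we note a -43.7 kcal/mol reaction energy in electronic energy between the separate, relaxed molecules of the two sides at ωB97X-D/def2-SVP//B3LYP-D3(BJ)/def2-SVP in the gas phase. The final entry is a -43.3 kcal/mol reaction energy in electronic energy between the separate, relaxed molecules of the two sides at ωB97M-V/def2-TZVP//B3LYP-D3(BJ)/def2-SVP in the gas phase.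

How does each barrier stand against the starting value? Going from B3LYP-D3(BJ)/def2-SVP to B3LYP-D3(BJ)/6-31G(d)//B3LYP-D3(BJ)/def2-SVP, in electronic energy in the gas phase, lowers the barrier, counted from the separated molecules, by 1.3 kcal/mol. Going from B3LYP-D3(BJ)/def2-SVP to PBE0-D3(BJ)/def2-TZVP//B3LYP-D3(BJ)/def2-SVP, in electronic energy in the gas phase, raises the barrier, counted from the separated molecules, by 2.1 kcal/mol. Going from B3LYP-D3(BJ)/def2-SVP to ωB97X-D/def2-SVP//B3LYP-D3(BJ)/def2-SVP, in electronic energy in the gas phase, raises the barrier, counted from the separated molecules, by 3.0 kcal/mol. Going from B3LYP-D3(BJ)/def2-SVP to ωB97M-V/def2-TZVP//B3LYP-D3(BJ)/def2-SVP, in electronic energy in the gas phase, raises the barrier, counted from the separated molecules, by 3.7 kcal/mol.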